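Which bonds have to be made and broken in `CS[CH:7]=[C:8]=O.C1[CH:3]=[CH:5]1>>CS[C@@H:7]1[C:8](=O)[C@H:3]2C[C@@H:5]12`, and what does the calculation say about its barrier?

As drawn, from left to right, this step is a [2+2] cycloaddition of a ketene with an alkene to a cyclobutanone.

Two bonds form: C7-C5 and C8-C3. C7-C8 drops to a single bond, C3-C5 drops to a single bond, and no bond breaks outright. The ketene is the molecule on the left: C7 carries one hydrogen and the sulfur of a methylthio group, and C8 is the central carbon, double-bonded to C7 and to oxygen. The molecule beside it is cyclopropene: C3 and C5 are its two doubly bonded carbons, each with one hydrogen, and a methylene group closes its three-membered ring. In the product, C7, C8, C3 and C5 make up a four-membered ring that shares C3-C5 with the three-membered ring, with C8 as its ketone carbon.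

As its zero a barrier has the separated molecules; the level is B3LYP-D3(BJ)/def2-SVP throughout, and the kind of energy is electronic; no structure was relaxed in a solvent model: each such model acts on the gas-phase geometries as they are. This step's barrier stands at 11.8 kcal/mol in the gas phase and at 11.1 kcal/mol in a conductor-like polarizable continuum model of toluene; the shift with the change of medium is -0.7 kcal/mol. In the class as counted, 79 steps, this change of medium moves the barrier by -1.7 kcal/mol in the median; -3.1 kcal/mol to -0.9 kcal/mol covers eight of ten steps; this step, itself counted, lies above that span. Where a further step of this class comes in, the barrier in the gas phase less 1.7 kcal/mol serves as the estimate of the one in the conductor-like model of toluene, the margin being 1.4 kcal/mol, the span's greatest distance from the median; the margin tells how well the one medium's barrier can stand in for the other's, nothing on the continuum model's accuracy; the margin of this class is larger than half of its median shift (1.4 kcal/mol against 1.7 kcal/mol): in eight of ten counted steps the barrier shifts the same way, by -3.1 kcal/mol at one end and -0.9 kcal/mol at the other. For the step at hand, 11.8 kcal/mol less 1.7 kcal/mol gives 10.1 kcal/mol; in the conductor-like model of toluene the calculation finds 11.1 kcal/mol, and that leaves 1.0 kcal/mol, inside the margin; without the 1.7 kcal/mol of the rule the gap is 0.7 kcal/mol, the smaller of the two: here the 1.7 kcal/mol takes the estimate further off; a step past the span's end nearer the median may still be inside the margin, which goes by the longer side.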